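The bonds to be made and broken can be read straight off the scheme: `[BH3-:7][NH3+:8].COC[N:4]=[C:9](C)C>>[BH2:7][NH2:8].COC[NH:4][CH:9](C)C`. H8-N4 and H7-C9 form, while H8-N8 and B7-H7 break. That makes two bonds made and two bonds broken, all four of them bonds to a hydrogen. On the left stand two molecules. One is the amine borane `[BH3-:7][NH3+:8]`, in which B7 and N8 are joined by a single bond. B7 carries three hydrogens, H7 among them, and N8 carries three hydrogens, H8 among them. As drawn, B7 has a formal negative charge and N8 a formal positive charge. The other molecule is the imine `COC[N:4]=[C:9](C)C`, in which N4 and C9 are joined by a double bond.

The step drawn here, read from left to right, is a transfer of two hydrogens from an amine borane to an imine.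

Now look at what sits on the reacting atoms. C9 carries two methyl groups. N4 carries a methoxymethyl group: a methylene attached to N4, then an oxygen, then a methyl. Neither end of the imine carries a hydrogen as drawn, and each end receives one in this step. H8 comes off N8 and lands on N4. H7 comes off B7 and lands on C9. So the hydrogen from nitrogen goes to nitrogen, and the hydrogen from boron goes to carbon. C9-N4 drops to a single bond.

On the right stand two molecules again. The amine `COC[NH:4][CH:9](C)C` has N4 bonded to the former H8, to C9 and to the methylene of the methoxymethyl group. C9 now bears the former H7 and its two methyl groups, which makes an isopropyl group on N4. The boron-nitrogen product `[BH2:7][NH2:8]` has two hydrogens on B7 and two hydrogens on N8, and it is drawn with no formal charges. The boron and the nitrogen stay joined. Everything else passes through as drawn: the methoxymethyl group, the two methyl groups, and the two hydrogens that stay on each of B7 and N8. Every atom on the left can be found on the right, and the whole change sits in the four bonds named at the start and in the carbon-nitrogen link of the imine.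

How far a bond has come means the share that it has made of its change in Wiberg bond order between the path's two ends; energies are electronic, at B3LYP-D3(BJ)/def2-SVP, in the gas phase, counted from the complex of the two partners. This step's barrier is 19.7 kcal/mol and its reaction energy -19.1 kcal/mol. At the saddle point H8-N4 measures 1.29 Å (bond order 0.44), H7-C9 measures 1.58 Å (bond order 0.29), H8-N8 measures 1.28 Å (bond order 0.46) and B7-H7 measures 1.33 Å (bond order 0.64). 39%: so far, on the mean, the four forming and breaking bonds have come at the saddle point; over 82 steps of the class, computed alike, the median is 38%, and the middle eight tenths run from 35% to 40%: this step lies at the upper edge of that span, within a point of its end. Of these steps the half with a reaction energy of -20.6 kcal/mol or under has its saddle points at a median of 38%, the other half at 38%: within a point of each other: in this class the two halves do not part; this step is of the less downhill half. Beside two other classes computed alike, from the most downhill on, each with its median reaction energy and the median of how far the bonds have come at its saddle points: a diimide reduction of an alkyne, 76 steps: -89.2 kcal/mol, 16%; this step's class, 82 steps: -20.6 kcal/mol, 38%; a Cope rearrangement, 509 steps: -2.0 kcal/mol, 49%. A next step of this step's class has 3 points to allow for around the class's median: eight of ten or more of its steps keep within that.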